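In `C/[N+:4]([CH2-:9])=[CH:1]/C#N.C[C:5]#[C:3]Br>>C[N:4]1[CH2:9][C:5](C)=[C:3](Br)[C@H:1]1C#N`, C1 of the ylide carries a cyano group and one hydrogen, C9 is a methylene end with the formal negative charge, and N4 between them carries a methyl group and the formal positive charge; in the alkyne, C5 carries a methyl group and C3 a bromine atom. The step drawn here, read from left to right, is a 1,3-dipolar cycloaddition of an azomethine ylide to an alkyne. Two bonds form: C1-C3 joins the cyano-bearing carbon of the ylide to the bromine-bearing carbon of the alkyne, and C9-C5 joins the methylene end to the methyl-bearing carbon of the alkyne. C3-C5 is a triple bond in the alkyne and a double bond in the product. The carbon-nitrogen double bond at C1 is drawn as a single bond in the product, where N4 and C9 bear no formal charge. What is new in the product is a five-membered ring containing N4, and C1 in that ring is a stereocentre, drawn with one configuration. Counted from the separated molecules: electronic energies, gas phase, geometries from B3LYP-D3(BJ)/def2-SVP throughout. From M06-2X/def2-TZVP to ωB97M-V/def2-TZVP this step's barrier goes from 6.2 kcal/mol to 5.1 kcal/mol: by -1.1 kcal/mol. That move has a median of -0.6 kcal/mol in its class (49 steps computed alike) and runs from -1.1 kcal/mol to -0.4 kcal/mol in eight of ten: this step lies at the lower edge of that span. For a next step computed alike expect the barrier at ωB97M-V/def2-TZVP within 0.5 kcal/mol of its barrier at M06-2X/def2-TZVP plus the class's median: in the class itself that held for eight of ten or more of the steps. If nothing is added, this step's barrier at M06-2X/def2-TZVP is 1.1 kcal/mol off the one at ωB97M-V/def2-TZVP; the sum with the median, 5.6 kcal/mol, is 0.5 kcal/mol off, within the allowance. This step is one of the 49 steps counted.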